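Notes to self, the step as drawn: `COC/[CH:8]=[O+:1]/[BH-:7](C)C>>COC[CH2:8][O:1][B:7](C)C`. On the left, C8 is the carbonyl carbon of methoxyacetaldehyde: it bears one hydrogen and a methoxymethyl group, and its double bond goes to O1. O1 is also bonded to B7 and carries the formal plus charge. B7 carries the formal minus charge and has four substituents: O1, H7 and two methyl groups. The reactant is the adduct of that aldehyde and dimethylborane, joined through B7-O1. In this step H7 moves from boron to carbon: B7-H7 breaks, H7-C8 forms, and C8-O1 drops to a single bond. The product is neutral: C8 is now a methylene carbon bearing the former H7 and the hydrogen it had, O1 stands between C8 and B7 with single bonds to both, and B7 bears three substituents and no formal charge. 44 reactions that we have computed ourselves make up a card (the numbers of one class's reactions, counted together) of this reaction's class: each is, as drawn, a hydride shift from boron to carbon in the Lewis adduct of a borane and a carbonyl compound; these reactions all start from the adduct of formaldehyde, an aldehyde whose formyl group stands on a saturated carbon, methyl glyoxylate, or a ketone, and borane or dimethylborane, and have their barrier counted from that adduct, not from the free reactants. At ωB97M-V/def2-TZVP//B3LYP-D3(BJ)/def2-SVP in the gas phase, all energies are electronic; a barrier counts from the minimum at the reactant end of the path. With 13.2 kcal/mol as their median, eight of ten of the card's barriers fall between 11.0 kcal/mol and 14.8 kcal/mol. With each member left out in turn, the median of the others misses its barrier by 1.1 kcal/mol on the mean and comes within two kcal/mol for 82% of them. For this reaction the estimate, the median of the other members, is 13.2 kcal/mol. For this reaction the calculation gives a barrier of 9.9 kcal/mol. This reaction's barrier falls under the lower end of the span of eight of ten of the card's barriers. At 3.3 kcal/mol too high, the estimate's miss is larger than the card's mean error of 1.1 kcal/mol. At the saddle point, H7-C8: between 1.95 Å and 2.12 Å in eight of ten of the card's reactions, 2.06 Å by the card's estimate, 1.94 Å in the calculation; B7-H7: between 1.24 Å and 1.26 Å in eight of ten of the card's reactions, 1.24 Å by the card's estimate, 1.26 Å in the calculation.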